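How do I read two reactions next to each other when all I have in front of me is their drawings?

Start by writing both down as drawn: the first reaction is `C[C:2](N)([NH:6]C(=O)O)[CH3:1]>>C/[C:2](N)=[N:6]/C(=O)O.[CH4:1]`, and the second reaction is `C#[C:7][C@H:5](C)[CH2:12][C:9](C)=O>>C[CH:5]=[CH2:12].C#[C:7][C:9](C)=O`. Take your time over the labels. Each one marks an atom that you can follow from the left of the arrow to the right, and for each label you note what the atom holds on one side and what it holds on the other.

Turn to the first reaction. What goes in is `C[C:2]([CH3:1])(N)[NH:6]C(=O)O`. Its centre is C2, a carbon with four heavy neighbours and no hydrogen of its own: the methyl carbon C1, a second methyl group, an amino group and the nitrogen N6. N6 carries the hydrogen H6 and a carboxyl group. Now follow the labels across the arrow. H6 ends on C1, C1 has left C2, and methane, `[CH4:1]`, stands on the right. Written out bond by bond, C1-H6 forms, N6-H6 breaks and C2-C1 breaks, and C2-N6 rises to a double bond. What remains is `C/[C:2](N)=[N:6]/C(=O)O`. C2 now has three heavy neighbours, and one of them, N6, is held by a double bond. The amino group and the other methyl group stay on C2, and the carboxyl group stays on N6. The other hydrogens sit on the methyl groups, on the amino group and on the hydroxyl oxygen of the carboxyl group, and each of them keeps its partner. A carbon-nitrogen double bond and a new bond from carbon to hydrogen are what the right side has that the left side lacked. In the calculation, the reacting atoms C1, C2, N6 and H6 form a ring of four atoms at the transition state. All barriers here stand at ωB97M-V/def2-TZVP on geometries from B3LYP-D3(BJ)/def2-SVP in the gas phase; each barrier is counted from the minimum at the reactant end of the path. Temperature 298.15 K; zero-point and thermal terms from a frequency calculation at B3LYP-D3(BJ)/def2-SVP. From electronic energy to free energy, the first reaction's barrier in kcal/mol reads 87.3 (electronic energy), 81.0 (zero-point energy added), 81.6 (enthalpy), 79.9 (free energy, harmonic, 1 atm), 80.1 (free energy, low modes after Grimme, 1 M).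

The second reaction starts from a molecule of another make, `C#[C:7][C@H:5](C)[CH2:12][C:9](C)=O`. Read it along the chain. C7 is the inner carbon of a terminal ethynyl group, and it hangs on C5. C5 is a stereocentre that also carries a hydrogen and a methyl group. Next along comes C12, a methylene carbon, which joins C5 to C9, and C9 is the carbonyl carbon of a ketone with a methyl group of its own. Across the arrow the ethynyl group has changed its carbon: C5-C7 breaks and C9-C7 forms. C12-C9 breaks as well, and C5-C12 rises to a double bond. The right side holds propene, `[CH2:12]=[CH:5]C`, built from C5, C12 and the methyl group on C5. Beside it stands `C#[C:7][C:9](C)=O`, a ketone in which C9 keeps its oxygen and its methyl group and now bears the ethynyl group. The stereocentre at C5 is gone on the right, and C5 has become one end of a double bond. The hydrogens sit on the terminal carbon of the ethynyl group, on C5, on C12 and on the two methyl groups, and each stays on the carbon that held it. Here too the calculation has the reacting atoms C5, C7, C9 and C12 in a ring of four atoms at the transition state. For the second reaction, in kcal/mol: 86.5 in electronic energy, 83.6 with zero-point energy, 83.5 as an enthalpy, 84.5 as a free energy (harmonic, 1 atm), 84.1 as a free energy (low modes after Grimme, 1 M). Moving the standard state from 1 atm to 1 M leaves both free-energy barriers as they are: in each reaction one species goes in and one saddle point comes out. Apart from the standard state, the last step moves the first reaction's barrier by +0.2 and the second's by -0.4 kcal/mol: the low modes' treatment after Grimme.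

Now lay the two drawings next to each other. Each ends with a new double bond: between carbon and nitrogen in the first reaction, between carbon and carbon in the second reaction. Each also carries a carbon-oxygen double bond from left to right, in the carboxyl group of the first reaction and in the ketone of the second reaction. The atom or group that travels differs: in the first reaction a hydrogen passes from a nitrogen to a carbon, and in the second reaction an ethynyl group passes from one carbon to another. The heavy atoms differ as well, with nitrogen and oxygen in the first reaction and a single oxygen in the second reaction. Across the two drawings, one or more of the bonds that form or break in the first reaction end at a hydrogen atom, in the second reaction none does; both start from one molecule and end as more than one; the two are paired because their electronic barriers lie within 5.0 kcal/mol, their heavy atoms within three, they share no molecule and are not of one class. In electronic energy the two barriers lie within 1.0 kcal/mol of each other; in free energy (low modes after Grimme, 1 M) the second reaction's is the higher by 4.0 kcal/mol. Step by step, the first reaction's barrier less the second's changes by -3.4 with zero-point energy, by +0.7 on the way to enthalpy, by -2.7 on the way to free energy and by +0.6 kcal/mol in the last step: together -4.8 kcal/mol, from +0.8 kcal/mol in electronic energy to -4.0 kcal/mol in free energy (low modes after Grimme, 1 M); a plus raises the first reaction's barrier against the second's. No other step moves the gap as far as zero-point energy does; that step leads in 81 of every 100 pairs of this kind (a hydrogen at the changing bonds in one reaction alone; both from one molecule to more than one) chosen as this one is, computed alike, in which one step leads at all; zero-point energy and the step to enthalpy pull against each other. Zero-point energy shifts the first reaction's barrier by -6.3 and the second reaction's by -2.9 kcal/mol; the lower of the two steps is the first reaction's. In the drawing, N6-H6 sits on the nitrogen that joins C2 to the carboxyl group. Before anything changes the first reaction has ten bonds to hydrogen as drawn, the second ten. The first reaction has ten modes above 2,500 cm-1 in the reactant and nine at the saddle point; the second has ten and ten; in both the first count equals the number of bonds to hydrogen atoms; the first reaction has one such mode fewer at its saddle point and one bond to hydrogen that breaks, N6-H6; the second reaction has none fewer and none that breaks. The first reaction's zero-point step has -5.3 from the modes above 2,500 cm-1 and -1.0 kcal/mol from all other modes together, the second's +0.4 and -3.3 kcal/mol: the part of the modes above 2,500 cm-1 is the lower in the first reaction. In this pair, as in 82 of 100 of its kind, the lower zero-point step is that of the reaction with a hydrogen among the atoms whose bonds form or break; here every pair of the kind is counted, whichever step leads, and only the two zero-point steps are compared. Stretches of bonds to hydrogen make up the modes above 2,500 cm-1; the first reaction's saddle point has one such stretch fewer than the reactant, that of the bond to hydrogen that breaks, and that stretch's zero-point energy comes off the barrier; of the gap of 5.7 kcal/mol that the modes above 2,500 cm-1 put between the two zero-point steps, all other modes together close 2.3 kcal/mol again.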